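What can be read off the drawing comes first, and a sceptic takes nothing else yet. In `C=C[C:2]#[N+:8][O-:3]` the carbon C2 carries a vinyl group and is drawn with a triple bond to N8, and N8 carries O3. The formal charges are plus on N8 and minus on O3. In `COC(=O)[C:9]1=[CH:1]C(=O)C=CC1=O` C9 and C1 are the two ends of a carbon-carbon double bond in a ring. C9 bears the ester group and is joined to a ring carbonyl carbon. C1 bears a hydrogen and is joined to the other ring carbonyl carbon. The ring holds a second carbon-carbon double bond, which stays drawn as a double bond on the right of the arrow.

As drawn, from left to right, this step is a 1,3-dipolar cycloaddition of a nitrile oxide to an alkene.

The drawn product, `C=C[C:2]1=[N:8][O:3][C@@H:1]2C(=O)C=CC(=O)[C@:9]12C(=O)OC`, tells which bonds have to change. C2-C9 forms and O3-C1 forms, so C2, N8, O3, C1 and C9 close a five-membered ring. C9-C1 drops to a single bond. C2-N8 is drawn triple on the left and double on the right.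

That is as far as the drawing reaches. What has to be known beyond it? How high is the barrier, and where on the path does the transition state lie? How many stages does the path have? Do the two new bonds change together or one after the other? Answers need a convention. Energies are given in electronic energy at B3LYP-D3(BJ)/def2-SVP in the gas phase, unless something else is named, and a barrier is counted from the complex of the two partners. Also, by bond order is meant the Wiberg bond order in the IAO basis.

The atoms to watch are the two pairs that must end up bonded, C2 with C9 and O3 with C1. In the calculation, at 1% of the stretch of the path in which the bonds change the electronic energy at B3LYP-D3(BJ)/def2-SVP in the gas phase is 5.7 kcal/mol above the complex of the two partners, with C2-C9 at 2.65 Å (bond order 0.04), O3-C1 at 2.50 Å (0.07).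

How high is the top of the climb? The computed transition state carries a barrier of 14.0 kcal/mol in electronic energy above the complex of the two partners at B3LYP-D3(BJ)/def2-SVP in the gas phase. Beside it stands a barrier of 15.9 kcal/mol in electronic energy above the complex of the two partners at ωB97M-V/def2-TZVP//B3LYP-D3(BJ)/def2-SVP in the gas phase.

Where does that summit lie on the path? The transition state lies at 42% of the stretch of the path in which the bonds change. What does that position amount to, judged by the bonds themselves? Judged by how far the bond changes have come, the transition state is early. And the number of stages? The path has a single stage.

Now the two new bonds, compared with each other. The measure to ask for is the place on the path where each one passes the midpoint of its change. Along the path, C2-C9 reaches half of its change at 55% of the stretch of the path in which the bonds change, and O3-C1 reaches half of its change at 56% of that stretch.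

The next place to look is the far side of the summit, at the same two pairs of atoms. Then at 74% of the stretch of the path in which the bonds change the electronic energy at B3LYP-D3(BJ)/def2-SVP in the gas phase is 0.7 kcal/mol above the complex of the two partners, with C2-C9 at 1.80 Å (bond order 0.72), O3-C1 at 1.81 Å (0.66).

At 74% of that stretch the path is not yet at its end: the energy there lies 23.1 kcal/mol above the minimum at the product end of the path. The calculation gives a reaction energy in electronic energy between the minima at the two ends of the path at B3LYP-D3(BJ)/def2-SVP in the gas phase that comes to -22.4 kcal/mol. For steps of this kind the more reliable ωB97M-V/def2-TZVP puts the reaction energy about 10 kcal/mol lower than B3LYP-D3(BJ)/def2-SVP does, which would make it about -32 kcal/mol for this step.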